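`Br[c:1]1[cH:3][cH:4]o[cH:5]1.CC/[CH:2]=[CH:8]/[N+](=O)[O-]>>CC[C@H:2]1[C@@H:5]2O[C@@H:4]([CH:3]=[C:1]2Br)[C@@H:8]1[N+](=O)[O-]`

`Br[c:1]1[cH:3][cH:4]o[cH:5]1.O=[N+]([O-])/[CH:8]=[CH:2]/C(F)(F)F>>O=[N+]([O-])[C@H:8]1[C@H:4]2O[C@H:5]([C:1](Br)=[CH:3]2)[C@@H:2]1C(F)(F)F`

The two reactions drawn here belong to one class: read from left to right, each is a Diels-Alder reaction.

The single change between the two structures lies on C2 of the alkene partner: the ethyl member has an ethyl group there, and the trifluoromethyl member has a trifluoromethyl group. C2 is itself a reacting atom, one end of a bond that forms. Both members share the diene, a furan ring with a bromine atom on C1. Around the ring, C1 is bonded to C3, C3 to C4, C4 to the ring oxygen, the oxygen to C5, and C5 back to C1. The diene unit runs through C5, C1, C3 and C4, with the two oxygen-bound carbons at its ends. The dienophile in each member is a trans nitroalkene, with the double bond between C2 and C8 and the nitro group on C8.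

Two bonds form, C4-C8 and C5-C2, and no bond breaks. C8-C2, C4-C3 and C1-C5 each drop to a single bond, and C3-C1 rises to a double bond. At the transition state of each member the reacting atoms form a ring of six atoms, and the arrangement is exo, with the nitro group as reference. Each product is an oxygen-bridged bicycle: a six-membered carbocycle of C4, C3, C1, C5, C2 and C8, with the ring oxygen spanning C4 and C5.

The zero of both barriers is the separated molecules; the barriers are told in electronic energy, in the gas phase; no lower barrier is named where the two lie within 1.0 kcal/mol; no structure is optimised anew for either level: the geometries are those of B3LYP-D3(BJ)/def2-SVP.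

At M06-2X/def2-TZVP the calculation gives 18.9 kcal/mol for the ethyl member and 12.8 kcal/mol for the trifluoromethyl member; the gap is 6.1 kcal/mol, and the lower barrier is the trifluoromethyl member's.

At ωB97M-V/def2-TZVP, the ethyl member has a barrier of 18.7 kcal/mol and the trifluoromethyl member one of 13.0 kcal/mol: the two lie 5.7 kcal/mol apart, and the trifluoromethyl member has the lower barrier.

Between M06-2X/def2-TZVP and ωB97M-V/def2-TZVP the two barriers move by -0.2 kcal/mol (the ethyl member) and +0.2 kcal/mol (the trifluoromethyl member); with its sign, as the trifluoromethyl member's barrier less the ethyl member's, the gap reads -6.1 kcal/mol and then -5.7 kcal/mol: a move of 0.4 kcal/mol.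

With 3,577 pairs of 3,821 reactions of this class counted, the sizes of the moves have these medians: 0.8 kcal/mol for a barrier, 0.2 kcal/mol for a gap; for eight of ten gaps the move is 0.3 kcal/mol or less; among the 1,957 pairs with a called gap at M06-2X/def2-TZVP the order is the same at ωB97M-V/def2-TZVP for 1,832, the other way round for none and too close to call for 125; this pair is among those counted.

With a further pair of the class in view, the estimate of the gap at ωB97M-V/def2-TZVP is the gap at M06-2X/def2-TZVP, to within 0.3 kcal/mol in eight cases of ten; the barriers themselves move at least twice as far: 0.8 kcal/mol in the median against 0.2 kcal/mol; these numbers leave aside how near either level comes to the truth.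

Worked on this pair: a move of 0.4 kcal/mol, beyond the 0.3 kcal/mol that eight of ten keep; the order of the two holds, with the trifluoromethyl member the lower at M06-2X/def2-TZVP as at ωB97M-V/def2-TZVP.

How often such an estimate holds was counted on some computed cases of the class; for further cases it may hold less often.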